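A: The forecaster looked first at this step: `C[S@@:6](=[O:9])[S:3][CH2:5]c1ccc(C#N)cc1>>C[S:6][OH:9].N#Cc1ccc([CH:5]=[S:3])cc1`. The step drawn here, read from left to right, is a syn elimination of a thiosulfinate over five centres, giving a thiocarbonyl compound and a sulfenic acid.

B: What can be read off the drawing alone?

A: H5 leaves C5 for O9, and S3-S6 breaks. C5-S3 rises to a double bond and S6-O9 drops to a single bond. The reacting atoms H5, C5, S3, S6 and O9 form a ring of five atoms at the transition state.

B: And what did the forecaster make of the height of the barrier?

A: The forecaster reasoned that no charged intermediate would be needed. It argued that the barrier should reflect the cost of the cyclic arrangement and the partial breaking of the carbon-hydrogen bond.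

B: What share would the sulfur-sulfur bond carry?

A: The forecaster judged that bond to be weak and long. It reasoned that the bond would yield easily and that the main cost would lie in the hydrogen transfer.

B: And the aryl ring with its cyano group?

A: The forecaster expected conjugation with the ring to help the forming double bond to S3. It reasoned that the para cyano group would ease the transfer of H5 toward the basic oxygen. It also thought that the group would slightly weaken donation from the ring. The forecaster concluded that these effects would leave a barrier in the range of thermal cyclic eliminations.

B: What geometry would go with that?

A: The forecaster assumed that a hydrogen transfer through a five-membered ring would be fairly symmetric. It pictured H5-C5 stretched and H5-O9 partly formed, with S3-S6 already elongated. It concluded that bonds made and broken in balance would place the transition state centrally between reactant and product.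

B: Start from the carbon end of the transfer.

A: The optimised reactant has an H5-C5 distance of 1.10 Å at the reactant end of the path, and the saddle point has an H5-C5 distance of 1.37 Å at the transition state. The forecast of 1.40 Å for H5-C5 was 0.03 Å too long, which counts as a hit.

B: And the oxygen end?

A: The product end of the path has an H5-O9 distance of 0.98 Å at the product end of the path, and the saddle point has an H5-O9 distance of 1.23 Å at the transition state. The forecast of 1.25 Å for H5-O9 was 0.02 Å too long, which counts as a hit.

B: The sulfur-sulfur bond?

A: Its computed path starts at an S3-S6 distance of 2.24 Å at the reactant end of the path and reaches an S3-S6 distance of 2.53 Å at the transition state.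

B: Now the saddle point as a whole.

A: Charges are IAO charges and bond orders are Wiberg bond orders in the IAO basis, at B3LYP-D3(BJ)/def2-SVP. At the saddle point the calculation has an H5-C5 bond order of 0.43 at the transition state and an H5-O9 bond order of 0.45. The bond order of H5-C5 at the transition state, 0.43, and that of S3-S6, 0.47, are about the same. H5-C5 has covered 56% of the way to its product bond order at the transition state, and H5-O9 has covered 54% of the way to its product bond order. S3-S6 has covered 44% of the way to its product bond order. On average the three forming and breaking bonds stand at 51% of their change in bond order. The blind forecast that the transition state would be central holds: the saddle point is central.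

B: And the two bonds between the heavy atoms that stay?

A: The same structure carries a C5-S3 bond order of 1.30 at the transition state and an S6-O9 bond order of 1.11. The path runs in one stage, and along the path H5-C5 and H5-O9 change together.

B: How high is all this in energy?

A: Barriers are counted from the reactant at its lowest located minimum; unless something else is named they are given in electronic energy, in the gas phase, at ωB97M-V/def2-TZVP//B3LYP-D3(BJ)/def2-SVP. The two sides of the step stand apart by a reaction energy in electronic energy between the separate, relaxed molecules of the two sides at ωB97M-V/def2-TZVP//B3LYP-D3(BJ)/def2-SVP in the gas phase that comes to 20.0 kcal/mol.

B: And the climb to the saddle point?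

A: The calculation arrives at a barrier of 24.5 kcal/mol in electronic energy above the reactant at its lowest located minimum at ωB97M-V/def2-TZVP//B3LYP-D3(BJ)/def2-SVP in the gas phase. The blind forecast of 27.0 kcal/mol for the barrier in electronic energy above the reactant at its lowest located minimum at ωB97M-V/def2-TZVP//B3LYP-D3(BJ)/def2-SVP in the gas phase was 2.5 kcal/mol too high.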